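`[c:2]1([NH:8][C:4](=[O:7])[c:6]2[cH:9]cc([o:1]2)-c2c(ccc(Cl)c2)Cl)[c:3](OC)cccc1C`

Begin with the groups that sit next to the moving part. C4 carries O7 and the furan ring, joined through C6, and N8 carries H8 and the aryl ring, joined through C2. That aryl ring has a methoxy group on C3 and a methyl group on the other carbon beside C2, and the furan bears a chlorinated phenyl ring on the carbon next to O1. Here is the molecule: `[c:2]1([NH:8][C:4](=[O:7])[c:6]2[cH:9]cc([o:1]2)-c2c(ccc(Cl)c2)Cl)[c:3](OC)cccc1C`. You can read the moving part straight off it: the C4-N8 bond. No bond forms or breaks: this is a turn around the bond from carbon to nitrogen of an N-aryl amide. What changes place around that bond? C2 and H8 trade places: C2 is on the side of O7 in the form it leaves, H8 in the form it reaches. Behind the structures and energies stands OrbMol v2 (a neural network potential).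

A forecaster was given the drawing, the kind of step and a note on the starting form, and no number. The forecaster read the start as the usual amide arrangement, with C2 on the oxygen side and H8 pointing toward the furan, where O1 could sit near it in a weak, favourable contact that also held the furan in line with the carbonyl. With groups on both carbons beside C2, the aryl ring had to stand almost perpendicular to the amide plane, which left the nitrogen lone pair free for the carbonyl and kept the barrier nearer that of an alkyl amide than a flat anilide. The electron-rich furan, competing with nitrogen for the carbonyl, was judged to trim that barrier a little, while the saddle lost both the donation and the contact at H8 as nitrogen pyramidalised. The end seemed to cost energy, with H8 beside O7 and the aryl ring pressed against the furan, even if the perpendicular ring eased the clash and allowed some face-to-edge contact, since the contact with O1 was gone and the dipoles aligned less well. At the saddle, the forecaster thought, C4-N8 would lose its partial double-bond character and stretch toward a single bond between a carbonyl carbon and a pyramidal nitrogen.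

How much does the climb cost? The scale is gas-phase electronic energy, from the starting form. The answer is a barrier of 15.9 kcal/mol. One initial conformer underlies the barrier. For the barrier the guess came to 17.0 kcal/mol, 1.1 kcal/mol too high. The end lies 2.9 kcal/mol above the start, which leaves a return barrier of 13.0 kcal/mol. The forecast of 4.0 kcal/mol for the end minus the start was 1.1 kcal/mol too high. OrbMol v2 imitates ωB97M-V with def2-TZVPD. Now turn to the geometry. C4-N8 moves from 1.37 Å through 1.44 Å in the transition state to 1.37 Å. The guess for the axis at the saddle point, 1.43 Å, lay 0.01 Å too short. What does N8 do on the way? The angle sum at N8 is 354° in the form it leaves, about 335° in the transition state and 354° in the form it reaches. And the carbonyl? C4-O7 is 1.20 Å in the transition state, against 1.21 Å in the form it leaves and 1.22 Å in the form it reaches. Follow the groups on N8: the torsion angle O7-C4-N8-H8 runs from about -165° through 62° in the transition structure to about 0°, and the torsion angle O7-C4-N8-C2 is about -10° in the form it leaves, -64° at the transition state and about -150° in the form it reaches. At the transition state C2 and H8 straddle the carbonyl plane and lean toward O7. What becomes of the contact with O1? The contact H8···O1 stands at 3.4 Å at the transition state, against 2.2 Å in the form it leaves and 3.8 Å in the form it reaches. Does the aryl ring stay still? A turn about C2-N8 comes with the motion, and in the form it leaves the tilt about C2-N8, counted from flat, is about 60°, at the transition state about 45°, in the form it reaches about 50°. And the furan? In the form it leaves the tilt about C4-C6, counted from flat, is about 5°, at the saddle point about 5°, in the form it reaches about 15°. Just one of the two ways over the top was computed.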